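Question: for the addition of `[CH2:3]=[N+:2]=[N-:7]` to `C[C:9](C)=[CH:5]C=O`, which gives `CC1(C)N=NC[C@@H]1C=O`, follow the changing bonds along the computed path and state where the transition state lies, how high the barrier is, and in what order the two new bonds appear.

The reacting atoms form a ring of five: C3, N2 and N7 come from the diazo partner, C5 and C9 from the alkene of the aldehyde. With labels the reaction is `[CH2:3]=[N+:2]=[N-:7].C[C:9](C)=[CH:5]C=O>>C[C:9]1(C)[N:7]=[N:2][CH2:3][C@@H:5]1C=O`. In the diazo partner C3 is the methylene end, N2 the central nitrogen with the formal positive charge, and N7 the terminal nitrogen with the formal negative charge. In the aldehyde, C9 carries the two methyl groups and C5 carries the formyl group. Two bonds form. C3-C5 forms between the methylene carbon and the carbon next to the formyl group. N7-C9 forms between the terminal nitrogen and the dimethyl carbon. Within the ring, C3-N2 drops to a single bond and C5-C9 drops to a single bond. In the product N2 and N7 are drawn with a double bond between them, both formal charges are gone, and C5 has become a stereocentre. At the saddle point the formyl C=O lies s-trans to the reacting C5-C9 double bond.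

Three things are open. Where on the path does the transition state come? How high is it? Do the carbon-carbon bond and the carbon-nitrogen bond appear one after the other or side by side?

Two conventions are needed for the walk from the reactant end to the product end. On energies, what follows is electronic energy at B3LYP-D3(BJ)/def2-SVP in the gas phase wherever nothing else is named, with each barrier counted from the complex of the two partners. On bonding, the bond orders are of Wiberg's kind, in the IAO basis.

The place to look at the reactant end is the pair of gaps across which the ring has to close, one at the methylene carbon and one at the terminal nitrogen. In the calculation, 1% into the stretch of the path in which the bonds change, the electronic energy at B3LYP-D3(BJ)/def2-SVP in the gas phase stands at 8.5 kcal/mol above the complex of the two partners; C3-C5 is 2.73 Å long (bond order 0.04), N7-C9 is 2.56 Å long (0.06).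

How high does the energy go from the complex? The top of the path stands as a barrier of 18.9 kcal/mol in electronic energy above the complex of the two partners at B3LYP-D3(BJ)/def2-SVP in the gas phase. On the same geometries, the second method gives a barrier of 20.7 kcal/mol in electronic energy above the complex of the two partners at ωB97M-V/def2-TZVP//B3LYP-D3(BJ)/def2-SVP in the gas phase. As for its place, the transition state comes at 41% of the stretch of the path in which the bonds change.

Beyond the top, the same two contacts are the thing to watch, now with the question of what lengths and bond orders they have reached on the product side. The computed path shows that 75% into the stretch of the path in which the bonds change, the electronic energy at B3LYP-D3(BJ)/def2-SVP in the gas phase stands at 1.4 kcal/mol above the complex of the two partners; C3-C5 is 1.83 Å long (bond order 0.79), N7-C9 is 1.86 Å long (0.72).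

The remaining question is the sequence of the two ring-closing bonds, and here the calculation finds that along the path N7-C9 and C3-C5 change together.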